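`Cl[C:9]([CH:1]=[CH2:3])=[CH2:4].c1ccc([C:2](c2ccccc2)=[S:5])cc1>>Cl[C:9]1=[CH:1][CH2:3][C:2](c2ccccc2)(c2ccccc2)[S:5][CH2:4]1`

`F[C:9]([CH:1]=[CH2:3])=[CH2:4].c1ccc([C:2](c2ccccc2)=[S:5])cc1>>F[C:9]1=[CH:1][CH2:3][C:2](c2ccccc2)(c2ccccc2)[S:5][CH2:4]1`

Each of the two reactions drawn here, read from left to right, is a hetero-Diels-Alder reaction of a diene with a thiocarbonyl compound.

Common to both reactions is the thiocarbonyl partner, a thioketone whose carbon C2 carries two phenyl rings and a double bond to S5. Common as well is the four-carbon chain of the diene, which runs from the methylene end C4 through C9 and C1 to the methylene end C3, with double bonds between C4 and C9 and between C1 and C3. In the chloro member and in the fluoro member alike, two bonds form: C3-C2 joins one methylene end to the thiocarbonyl carbon, and C4-S5 joins the other methylene end to sulfur. No bond breaks as drawn. C2-S5 drops to a single bond, C3-C1 drops to a single bond, C9-C4 drops to a single bond, and C1-C9 rises to a double bond.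

The one group that differs is the halogen on C9: a chlorine atom in the chloro member, a fluorine atom in the fluoro member. C9 forms no new bond to the thioketone; it stands directly next to C4, an atom that gains a bond to S5. Each product is a six-membered ring of five carbons and one sulfur. Within that ring S5 is bonded to C2 and C4, C2 bears both phenyl rings, C3 is a methylene carbon, and the halogen-bearing C9 is double-bonded to C1.

A gap is called only where it is larger than 1.0 kcal/mol; each structure is optimised at B3LYP-D3(BJ)/def2-SVP, and the harmonic frequencies are computed on it at the same level; the barriers are given at B3LYP-D3(BJ)/def2-SVP, in the gas phase, all of them; the zero of both barriers is the separated molecules; the free energies are for 298.15 K, each molecule taken as an ideal gas at 1 atm; from two separated molecules a barrier in free energy also counts the free motion that is lost when the two move as one at the saddle point, which the electronic energy leaves out. The chloro member's barrier stands at 9.1 kcal/mol and the fluoro member's at 11.1 kcal/mol in electronic energy; between the two lies a gap of 2.0 kcal/mol, the chloro member being the lower. In free energy the calculation gives 23.3 kcal/mol for the chloro member and 24.8 kcal/mol for the fluoro member: the two lie 1.5 kcal/mol apart, and the chloro member has the lower barrier. Going from electronic energy to free energy, the barrier of the chloro member moves by +14.2 kcal/mol, that of the fluoro member by +13.7 kcal/mol; taken as the fluoro member's barrier less the chloro member's, the gap is +2.0 kcal/mol in electronic energy and +1.5 kcal/mol in free energy, a move of 0.5 kcal/mol. Over 80 counted pairs, made of 107 reactions of this class, by size, the median move is 14.8 kcal/mol for a barrier and 0.2 kcal/mol for a gap, and eight gaps of ten move by 0.6 kcal/mol or less; 57 of the pairs have a gap that is called in electronic energy: in free energy the order is kept in 54 of these, turned round in none and too close to call in 3; this pair is among those counted. If a further pair of this class is in question, the estimate of the gap in free energy is the gap in electronic energy, to within 0.6 kcal/mol in eight cases of ten; against a gap's 0.2 kcal/mol, a barrier's own median move is 14.8 kcal/mol: twice as much or more; none of these numbers says how accurate the harmonic treatment is. This pair's gap moves by 0.5 kcal/mol, within the allowance of 0.6 kcal/mol; the pair's order holds: the chloro member has the lower barrier in electronic energy and in free energy.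

How often such an estimate holds was counted on some computed cases of the class; for further cases it may hold less often.

With the geometries unchanged, a better level, ωB97M-V/def2-TZVP, gives electronic barriers of 16.3 kcal/mol for the chloro member and 17.6 kcal/mol for the fluoro member.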